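Take nothing on trust; start with what the drawing itself shows. One partner, `[CH:7]#[N+:8][NH-:2]`, is a chain of three atoms. C7 carries one hydrogen and is triple-bonded to N8, which bears the formal positive charge. N8 is bonded to N2, which carries one hydrogen and the formal negative charge. The other partner, `Fc1ccc(C[C:1]#[CH:4])cc1`, has a triple bond between C1 and C4. C4 carries one hydrogen, and C1 carries a methylene group, which links it to a benzene ring with fluorine para to that methylene.

The whole step as drawn is `[CH:7]#[N+:8][NH-:2].Fc1ccc(C[C:1]#[CH:4])cc1>>Fc1ccc(C[c:1]2[cH:7][n:8][nH:2][cH:4]2)cc1`. As drawn, from left to right, this step is a 1,3-dipolar cycloaddition of a nitrile imine to an alkyne.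

The product holds a five-membered ring. Its atoms are C1, C7, N8, N2 and C4. Two bonds form, C7-C1 and N2-C4. The methylene group stays on C1, which stands between C7 and C4 in the ring, and N2 keeps its hydrogen. The benzene ring, its fluorine and the methylene group are drawn alike on both sides of the arrow.

What the drawing cannot show is any energy or any distance along the way. For those the calculation has to be asked, and each answer read against the atoms. First, the terms of the account. What follows is electronic energy at B3LYP-D3(BJ)/def2-SVP in the gas phase, with each barrier counted from the complex of the two partners, wherever nothing else is named. The bond orders are of Wiberg's kind, in the IAO basis.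

How far apart do C7 and C1 stand, and N2 and C4? At 2% of the stretch of the path in which the bonds change, the electronic energy at B3LYP-D3(BJ)/def2-SVP in the gas phase is 8.0 kcal/mol above the complex of the two partners, with C7-C1 at 2.60 Å (bond order 0.07), N2-C4 at 2.59 Å (0.07).

Where does the transition state lie? The transition state comes at 22% of the stretch of the path in which the bonds change.

How high is that transition state? The climb comes out as an 11.8 kcal/mol barrier above the complex of the two partners, in electronic energy at B3LYP-D3(BJ)/def2-SVP in the gas phase. Beside it stands a 13.5 kcal/mol barrier above the complex of the two partners, in electronic energy at ωB97M-V/def2-TZVP//B3LYP-D3(BJ)/def2-SVP in the gas phase.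

How far have C7-C1 and N2-C4 come at that saddle point? The two forming bonds have made 17% of their change in bond order at the transition state, on average: by that measure (under 40% early, over 60% late) it is early; where it lies on the way, in per cent of the stretch, is another measure.

And what do the same two bonds, C7-C1 and N2-C4, look like further along? At 49% of the stretch of the path in which the bonds change, the electronic energy at B3LYP-D3(BJ)/def2-SVP in the gas phase is 4.7 kcal/mol below the complex of the two partners, with C7-C1 at 1.95 Å (bond order 0.68), N2-C4 at 2.11 Å (0.60).

One check remains: at 49% of that stretch the path is not yet at its end: the energy there lies 98.4 kcal/mol above the minimum at the product end of the path. The calculation gives a -103.1 kcal/mol reaction energy between the minima at the two ends of the path, in electronic energy at B3LYP-D3(BJ)/def2-SVP in the gas phase.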